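Two ketenes stand on the left, and they differ in what sits on their reacting atoms. The parent ketene `C=[C:6]=[O:4]` has a methylene end on C6, and O4 is its oxygen. In its partner `O=[C:9]=[CH:5]c1cccs1`, C5 carries one hydrogen and a thiophene ring, attached through the ring carbon next to sulfur, while C9 is the central carbon of that ketene. The reaction as drawn is `C=[C:6]=[O:4].O=[C:9]=[CH:5]c1cccs1>>C=[C:6]1[O:4][C:9](=O)[C@H:5]1c1cccs1`. As drawn, from left to right, this step is a [2+2] cycloaddition of two ketenes to a 4-alkylidene beta-lactone (the diketene type).

The right side holds one molecule, `C=[C:6]1[O:4][C:9](=O)[C@H:5]1c1cccs1`, built on a four-membered ring of C5, C6, O4 and C9. Two bonds form. The new bond C5-C6 joins the carbon that bears the thiophene ring to the central carbon of the parent ketene. The new bond C9-O4 joins the central carbon of the thiophene ketene to the oxygen of the parent ketene. C5-C9, drawn double on the left, drops to a single bond. C6-O4, also drawn double on the left, drops to a single bond. C9 is now the carbonyl carbon of the lactone, and O4 is its ring oxygen. The methylene end on C6 now stands outside the ring as the alkylidene group of the class name. C5 is a stereocentre in the product, drawn with one configuration.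

In this class two molecules become one; both reaction energies are differences between the separate, relaxed molecules of the two sides, product side less reactant side; energies, geometries and harmonic frequencies alike come from B3LYP-D3(BJ)/def2-SVP, gas phase. This step's reaction energy: -25.3 kcal/mol in electronic energy, -20.2 kcal/mol with zero-point energy; the correction is +5.1 kcal/mol. The correction is a change in zero-point energy, the energy that every vibration keeps even at absolute zero: where two molecules join, part of their translation and rotation turns into new vibrations, which add to the product side's zero-point energy. Whatever the class, over 22,029 computed steps in which two molecules become one, the largest with 28 non-hydrogen atoms, the middle one of the corrections is +4.5 kcal/mol; four in five stay between +3.4 kcal/mol and +5.6 kcal/mol; without a class to go by, the estimate is the electronic reaction energy plus 4.5 kcal/mol, give or take 1.1 kcal/mol. That margin comes from the classes counted, most of them cycloadditions, and holds less often outside them. In this class by itself 134 steps are counted: a median correction of +4.1 kcal/mol, with four in five from +3.8 kcal/mol to +4.7 kcal/mol; the step told here stands over that range. To estimate the reaction energy with zero-point energy of a further step of this class, add 4.1 kcal/mol to its electronic reaction energy and allow 0.6 kcal/mol, that range's farthest reach from its median; such a margin covers the correction alone and says nothing of how accurate either reaction energy is. Here the rule by the count of molecules yields -20.8 kcal/mol and the calculation -20.2 kcal/mol: a gap of 0.6 kcal/mol, inside that rule's margin of 1.1 kcal/mol. Worked with the class's median, -25.3 kcal/mol plus 4.1 kcal/mol comes to -21.2 kcal/mol, 1.0 kcal/mol from the computed -20.2 kcal/mol, outside the class's margin of 0.6 kcal/mol; of the two the rule by the count of molecules lands nearer.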